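`C[C:3](=[O:4])[C-:6](C)[N+:5]#[C:9]c1ccccc1F`

Student: How far does the barrier of this step differ from one level of theory to another?

Tutor: Let us begin with the groups around the reacting atoms. C3 carries a methyl group and is double-bonded to O4. Next to it stands C6, which carries a second methyl group and a formal negative charge. C6 is bonded to N5, which bears a formal positive charge and is triple-bonded to C9. C9 in turn carries a phenyl ring with a fluorine atom on the ring carbon next to the point of attachment. Here is the whole reaction: `C[C:3](=[O:4])[C-:6](C)[N+:5]#[C:9]c1ccccc1F>>C[c:3]1[o:4][c:9](-c2ccccc2F)[n:5][c:6]1C`

The step drawn here, read from left to right, is a ring closure of a C-acyl nitrile ylide to an oxazole.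

The product holds a five-membered ring. C9-O4 forms, and this new bond closes that ring. C3-O4 drops to a single bond, and C6-C3 rises to a double bond. C9-N5 is drawn triple on the left and double on the right.

The saddle point and the minima on both sides were optimised at B3LYP-D3(BJ)/def2-SVP in gas phase. PBE0-D3(BJ)/def2-TZVP and ωB97X-D/def2-SVP are single points on those geometries. What does going to each of these two levels do to the barrier? How high is the barrier at each level? And what is the reaction energy at each?

For all that comes now, energies are given in electronic energy at B3LYP-D3(BJ)/def2-SVP in the gas phase and a barrier is counted from the reactant at its lowest located minimum, unless something else is named. Take the shifts in turn, beginning with the first of the two other levels. Set against B3LYP-D3(BJ)/def2-SVP, PBE0-D3(BJ)/def2-TZVP//B3LYP-D3(BJ)/def2-SVP moves the barrier, counted from the reactant at its lowest located minimum, by 0.3 kcal/mol: the two values count as about the same; both barriers are in electronic energy in the gas phase. Now the second of them. Set against B3LYP-D3(BJ)/def2-SVP, ωB97X-D/def2-SVP//B3LYP-D3(BJ)/def2-SVP moves the barrier, counted from the reactant at its lowest located minimum, by 0.4 kcal/mol: the two values count as about the same; both barriers are in electronic energy in the gas phase.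

As for the barriers themselves, with the saddle point and the minima on both sides kept as optimised at B3LYP-D3(BJ)/def2-SVP, the barrier in electronic energy above the reactant at its lowest located minimum in the gas phase comes to 3.6 kcal/mol at B3LYP-D3(BJ)/def2-SVP, 3.3 kcal/mol at PBE0-D3(BJ)/def2-TZVP and 4.0 kcal/mol at ωB97X-D/def2-SVP.

Now the reaction energies, in the same order of levels. The calculation gives a -40.5 kcal/mol reaction energy between the reactant and the product, each at its lowest located minimum, in electronic energy at B3LYP-D3(BJ)/def2-SVP in the gas phase. Next comes a -46.3 kcal/mol reaction energy between the reactant and the product, each at its lowest located minimum, in electronic energy at PBE0-D3(BJ)/def2-TZVP//B3LYP-D3(BJ)/def2-SVP in the gas phase. The third value is a -48.1 kcal/mol reaction energy between the reactant and the product, each at its lowest located minimum, in electronic energy at ωB97X-D/def2-SVP//B3LYP-D3(BJ)/def2-SVP in the gas phase.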